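The diazo compound `CC[C:4](=[N+:3]=[N-:8])C(=O)OC` carries an ethyl group and an ester group on its diazo carbon C4, which holds no hydrogen. C4 is bonded to N3, and N8 stands at the end of the chain. The alkyne `[CH:6]#[C:5]c1ncco1` carries an oxazole ring on C5, joined through the ring carbon that lies between the ring oxygen and the ring nitrogen. Its other triple-bond carbon, C6, bears a hydrogen. The ends of the diazo unit, C4 and N8, can meet the ends of the triple bond, C5 and C6, in two ways. In one orientation C4 bonds to C6 and N8 bonds to C5, placing the oxazole ring on the carbon attached to nitrogen; this is the path named substituted carbon at nitrogen, `CC[C:4](C(=O)OC)=[N+:3]=[N-:8].c1coc([C:5]#[CH:6])n1>>CC[C@:4]1(C(=O)OC)[N:3]=[N:8][C:5](c2ncco2)=[CH:6]1`. In the other orientation C4 bonds to C5 and N8 bonds to C6, placing the oxazole ring on the carbon attached to C4; this is the path named substituted carbon at carbon, `CC[C:4](C(=O)OC)=[N+:3]=[N-:8].c1coc([C:5]#[CH:6])n1>>CC[C@@:4]1(C(=O)OC)[N:3]=[N:8][CH:6]=[C:5]1c1ncco1`. Either way two bonds form and a ring of five atoms closes, made up of C4, N3, N8, C5 and C6. In both products C4-N3 drops to a single bond, and the triple bond between C5 and C6 becomes a double bond. C4 ends up as a ring carbon bearing the ethyl group, the ester group, N3 and one alkyne carbon.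

From these structures one would expect the oxazole ring to draw electron density out of the triple bond. The forecaster reasoned that terminal C6 would then be the more electrophilic alkyne carbon. The forecaster reasoned that C4 would act as the nucleophilic end of the diazo unit and that N8 would be its electrophilic end. The forecaster argued that pairing C4 with C6 and N8 with C5 would match these ends. The forecaster expected that joining C4 to C5 would force two heavily substituted carbons together. The forecaster thought that the other orientation would place the ring next to a small nitrogen and would give C4 the unhindered terminal carbon. The forecaster expected that the substituted carbon at nitrogen path would have the lower barrier.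

The level is ωB97M-V/def2-TZVP//B3LYP-D3(BJ)/def2-SVP in the gas phase, the energies are given in electronic energy and a barrier is counted from the separated molecules, unless something else is named. On the choice of orientation, the blind forecast that the substituted carbon at nitrogen path would have the lower barrier does not hold: the barrier in electronic energy above the separated molecules at ωB97M-V/def2-TZVP//B3LYP-D3(BJ)/def2-SVP in the gas phase on the substituted carbon at carbon path, 14.8 kcal/mol, and that on the substituted carbon at nitrogen path, 15.0 kcal/mol, are about the same. Between the two transition states, the barrier in electronic energy above the separated molecules at ωB97M-V/def2-TZVP//B3LYP-D3(BJ)/def2-SVP in the gas phase of the substituted carbon at nitrogen path and that of the substituted carbon at carbon path lie 0.2 kcal/mol apart, which counts as about the same. The substituted carbon at carbon path and the substituted carbon at nitrogen path lie too close to name a winner.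

How do the two saddle points look? By bond order is meant the Wiberg bond order in the IAO basis, by charge the IAO charge, at B3LYP-D3(BJ)/def2-SVP. Each transition state holds the reacting atoms in a ring of five atoms, and each is s-trans at the ester group. The transition state is early in both paths. The orientation that joins C4 to C5 shows 2.30 Å for C4-C5 and 2.12 Å for N8-C6 at the transition state of the substituted carbon at carbon path. N8-C6 and C4-C5 are about equally far along at the transition state of the substituted carbon at carbon path. Its alkyne carbons carry a charge of -0.08 e on C5 at the transition state of the substituted carbon at carbon path and a charge of -0.18 e on C6. The orientation that joins C4 to C6 shows 2.14 Å for C4-C6 and 2.37 Å for N8-C5 at the transition state of the substituted carbon at nitrogen path. Its alkyne carbons carry a charge of -0.19 e on C6 and a charge of -0.08 e on C5. On the atoms of the diazo unit, the two paths are about the same in the charge on C4 and the charge on N8, all at the transition state.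

What separates the two ring products? The reaction energy in electronic energy between the separate, relaxed molecules of the two sides at ωB97M-V/def2-TZVP//B3LYP-D3(BJ)/def2-SVP in the gas phase on the substituted carbon at nitrogen path, -51.3 kcal/mol, is higher than that on the substituted carbon at carbon path, -53.1 kcal/mol. The barrier in electronic energy above the separated molecules at B3LYP-D3(BJ)/def2-SVP in the gas phase on the substituted carbon at nitrogen path, 11.8 kcal/mol, is higher than that on the substituted carbon at carbon path, 10.5 kcal/mol.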